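`Clc1ccc([C:6]#[N+:2][S-:5])cc1.C[C:4]#[C:1]Br`

A para-chlorophenyl group sits on C6 of the nitrile sulfide `Clc1ccc([C:6]#[N+:2][S-:5])cc1`, a methyl group on C4 of the alkyne `C[C:4]#[C:1]Br` and a bromine atom on C1 of the same alkyne, and the product as drawn is `C[c:4]1[c:6](-c2ccc(Cl)cc2)[n:2][s:5][c:1]1Br`. The step drawn here, read from left to right, is a 1,3-dipolar cycloaddition of a nitrile sulfide to an alkyne. In the nitrile sulfide, C6 is triply bonded to N2, which carries a formal positive charge, and N2 is singly bonded to S5, which carries a formal negative charge. The alkyne has its triple bond between C4 and C1, and both of these carbons are free of hydrogen. Two bonds form: C6-C4 joins the aryl-bearing carbon of the nitrile sulfide to the methyl-bearing carbon of the alkyne, and S5-C1 joins sulfur to the bromine-bearing carbon. C6-N2 and C4-C1, each drawn as a triple bond on the left, are bonds of the new ring on the right. That ring has five members, C4, C6, N2, S5 and C1, and the drawn product carries no formal charges. No structure was relaxed in a solvent model: each such model acts on the gas-phase geometries as they are; the level is B3LYP-D3(BJ)/def2-SVP throughout, and the kind of energy is electronic; barriers are heights above the separated molecules. This step's barrier stands at 11.0 kcal/mol in the gas phase and at 12.8 kcal/mol in a conductor-like polarizable continuum model of acetonitrile; that makes a shift of +1.8 kcal/mol. Among the steps counted for the class, 413 in all, the barrier shifts by a median of +2.5 kcal/mol, in eight of ten steps by +1.9 kcal/mol to +3.8 kcal/mol; this step belongs to those counted and lies below that span. When a further step of the class is taken up, the class's rule gives that step's barrier in the conductor-like model of acetonitrile as the one in the gas phase plus 2.5 kcal/mol; the margin on that is 1.3 kcal/mol (so far does the span reach from its median); what the margin covers is the shift's spread among the counted steps, not a model's error; more than half of the median shift is margin here (1.3 kcal/mol of 2.5 kcal/mol): the direction carries to a further step, the size much less so. Taking this step as the case, 11.0 kcal/mol plus 2.5 kcal/mol is 13.5 kcal/mol; the calculation in the conductor-like model of acetonitrile gives 12.8 kcal/mol, and that leaves 0.7 kcal/mol, inside the margin; without the 2.5 kcal/mol of the rule the gap is 1.8 kcal/mol; a step past the span's end nearer the median may still be inside the margin, which goes by the longer side.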